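Question: for the reaction `C/[N:3]=[N+:8](\C)[N-:9]C1CCC1.C[C:1]#[CH:2]>>C[N:3]1[N:8](C)[N:9](C2CCC2)[C:1](C)=[CH:2]1`, where on its path does the transition state lie and how high is the barrier?

Answer: Two bonds have to be made, N3-C2 and N9-C1, and no bond is drawn as broken outright. N3-N8, drawn double in the reactant, drops to a single bond. C2-C1, drawn triple in the alkyne, drops to a double bond. The three-atom chain of `C/[N:3]=[N+:8](\C)[N-:9]C1CCC1` runs from N3 through N8 to N9. N3 carries a methyl group and is double-bonded to N8; N8 carries the second methyl group and the formal positive charge; N9 carries the cyclobutyl group and the formal negative charge. The alkyne `[CH:2]#[C:1]C` offers the two carbons C1 and C2: C1 bears a methyl group and C2 bears a hydrogen atom. The two ends of the chain are N3 and N9, and each is joined to one alkyne carbon: N3 to C2, the carbon with the hydrogen, and N9 to C1, the carbon with the methyl group. The product `C[C:1]1=[CH:2][N:3](C)[N:8](C)[N:9]1C1CCC1` is a five-membered ring of N3, N8, N9, C1 and C2, with a double bond between C1 and C2 and no formal charges. Each ring nitrogen keeps its substituent: methyl on N3, methyl on N8, cyclobutyl on N9.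

As drawn, from left to right, this step is a 1,3-dipolar cycloaddition of an azimine to an alkyne.

For the path itself, energies are given in electronic energy at B3LYP-D3(BJ)/def2-SVP in the gas phase and a barrier is counted from the complex of the two partners, unless something else is named. Further, bond orders are Wiberg bond orders in the IAO basis and charges are IAO charges.

Take the two gaps that have to close, N3-C2 and N9-C1. The point at 2% of the stretch of the path in which the bonds change has an electronic energy at B3LYP-D3(BJ)/def2-SVP in the gas phase of 10.5 kcal/mol above the complex of the two partners, with 2.52 Å for N3-C2 (bond order 0.06), 2.66 Å for N9-C1 (0.05).

Where does the transition state lie? The transition state is reached at 42% of the stretch of the path in which the bonds change.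

How far have the two forming bonds changed there? The two forming bonds have made 33% of their change in bond order at the transition state, on average: by that measure (under 40% early, over 60% late) it is early; where it lies on the way, in per cent of the stretch, is another measure.

How high is the barrier? The calculation puts the climb at a barrier that comes to 21.7 kcal/mol above the complex of the two partners, in electronic energy at B3LYP-D3(BJ)/def2-SVP in the gas phase. Beside it stands a barrier that comes to 24.3 kcal/mol above the complex of the two partners, in electronic energy at ωB97M-V/def2-TZVP//B3LYP-D3(BJ)/def2-SVP in the gas phase. The path runs in one stage.

The atoms to watch now are again N3, C2, N9 and C1, where the two new ring bonds stand. The point at 98% of the stretch of the path in which the bonds change has an electronic energy at B3LYP-D3(BJ)/def2-SVP in the gas phase of 28.1 kcal/mol below the complex of the two partners, with 1.47 Å for N3-C2 (bond order 1.05), 1.59 Å for N9-C1 (0.91). The point at 98% of that stretch is not the path's end: its energy stands 11.8 kcal/mol above the minimum at the product end of the path. The step has a reaction energy that comes to -39.9 kcal/mol between the minima at the two ends of the path, in electronic energy at B3LYP-D3(BJ)/def2-SVP in the gas phase.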